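Before we touch a single number, let us be plain about what the forecaster had in front of it: the structures, the bonds that change, the level, the medium and the question. It had no energy, no length and no bond order from the calculation. We put the same thing on our board: `C[C:4](=[O:10])[C:8](C1OCCO1)=[C:7]=[O:2].[CH2:6]=[O:5]>>C[C:4]1=[C:8](C2OCCO2)[C:7](=[O:2])[O:5][CH2:6][O:10]1`. The step drawn here, read from left to right, is a [4+2] cycloaddition of an alpha-oxoketene with a carbonyl compound to a 1,3-dioxin-4-one. Partner A is `C[C:4](=[O:10])[C:8](=[C:7]=[O:2])C1OCCO1`, which bears O2, C4, C7, C8 and O10, and partner B is `[CH2:6]=[O:5]`, which bears O5 and C6.

Let us read the drawing slowly. In partner A a chain runs from O10 through C4 and C8 to C7, and in partner B the reacting atoms are C6 and O5. Two bonds form, O10-C6 and C7-O5. C4-C8 rises to a double bond, while O10-C4, C8-C7 and C6-O5 each drop to a single bond. The methyl group stays on C4 and the dioxolane ring stays on C8. The product as drawn holds a new six-membered ring.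

Now we follow the forecaster's reasoning. The forecaster judged C7 to be strongly electrophilic, with O2 on one side and the conjugated acyl group on the other. It expected the lone pair on O5 to attack that carbon readily. The forecaster reasoned that O10 would turn nucleophilic only as the ketene came under attack, so that O10-C6 should trail C7-O5. The forecaster concluded that C7-O5 should be the shorter of the two forming bonds at the saddle point. It reasoned that the in-plane lone pairs on the ketene and acyl oxygens would spare the reaction a twisting loop of pi electrons, though it was mistaken about the ketene group, which reacts through its in-plane pi* orbital at C7 and not through a lone pair on O2. It expected the dioxolane ring to temper the electrophilicity of the ketene slightly and to nudge the barrier up a little. The forecaster argued that forming two sigma bonds should release a great deal of energy, and that the saddle point should therefore lie early, with bonding still partial.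

Now we turn to the calculation, and we begin with the geometry. The saddle point is a genuine one, with a single imaginary frequency of 222i cm-1. At the O10 end the optimised structure has O10-C6 at 2.07 Å at the transition state. The forecast of 2.15 Å for O10-C6 was 0.08 Å too long, which counts as a hit. At the C7 end the same structure has C7-O5 at 2.10 Å. The forecast of 1.80 Å for C7-O5 was 0.30 Å too short. For scale, the finished ring carries O10-C6 at 1.41 Å at the product end of the path and C7-O5 at 1.38 Å.

Lengths alone leave open how far the bonding has come, so we bring in bond orders. The charges are IAO charges and the bond orders are of Wiberg's kind, in the IAO basis, at B3LYP-D3(BJ)/def2-SVP. The saddle point carries a bond order of 0.24 for O10-C6 at the transition state and a bond order of 0.20 for C7-O5. The two forming bonds have made 21% of their change in bond order on average. The blind forecast that the transition state would be early holds: the saddle point is early. Along the chain of partner A the computed structure has a bond order of 1.18 for C4-C8 at the transition state, a bond order of 1.62 for O10-C4 and a bond order of 1.43 for C8-C7. Along the path the bonds change in one stage, and along the path O10-C6 and C7-O5 change together.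

That leaves the energy, and first we fix our terms. Barriers are counted from the separated molecules; unless something else is named they are given in electronic energy, in the gas phase, at ωB97M-V/def2-TZVP//B3LYP-D3(BJ)/def2-SVP. What does it cost to bend the two molecules into this shape? The electronic distortion energy of partner A at B3LYP-D3(BJ)/def2-SVP in the gas phase, 11.6 kcal/mol, is larger than that of partner B, 2.3 kcal/mol. Set against that cost stands an electronic interaction energy of -13.4 kcal/mol between the two distorted partners at the transition state at B3LYP-D3(BJ)/def2-SVP in the gas phase. On the frontier orbitals, the gap from the HOMO of partner B to the LUMO of partner A at B3LYP-D3(BJ)/def2-SVP, 6.0 eV, is larger than the gap from the HOMO of partner A to the LUMO of partner B at B3LYP-D3(BJ)/def2-SVP, 5.6 eV. For the step as a whole the calculation has a reaction energy in electronic energy between the separate, relaxed molecules of the two sides at ωB97M-V/def2-TZVP//B3LYP-D3(BJ)/def2-SVP in the gas phase that comes to -35.5 kcal/mol. For the climb itself it gives a barrier in electronic energy above the separated molecules at ωB97M-V/def2-TZVP//B3LYP-D3(BJ)/def2-SVP in the gas phase that comes to 5.7 kcal/mol. The blind forecast of 12.0 kcal/mol for the barrier in electronic energy above the separated molecules at ωB97M-V/def2-TZVP//B3LYP-D3(BJ)/def2-SVP in the gas phase was 6.3 kcal/mol too high.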